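A: The forecaster thought at once of a shift of one carbon across three atoms. In `[H]/N=[CH:1]\[NH:9]/[C:7](N)=[C:4](\C)N` the carbon C1, which carries an imine nitrogen, hangs on N9. In `[H]/N=[CH:1]\[C:4](C)(N)/[C:7](N)=[N:9]/[H]` the same carbon hangs on C4.

B: What has to change in the drawing?

A: C4-C1 forms and N9-C1 breaks. N9-C7 rises to a double bond, and C7-C4 drops to a single bond. C4 becomes a carbon with four substituents: the methyl group, the amino group, C1 and C7.

B: And the reacting atoms?

A: C1, N9, C7 and C4 form a ring of four atoms at the transition state.

B: How did the forecaster argue from there?

A: The forecaster reasoned that the amino groups would push electron density onto C4. It reasoned that C4 could then attack C1 while N9 lets go. The forecaster pictured one event through the bridged arrangement.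

B: Did it think that comfortable?

A: The forecaster judged that the migrating carbon would have to bridge two atoms set close to one another, and it expected a heavy electronic reorganisation. The forecaster thought that the polar character should help somewhat. It still expected a high barrier.

B: And the geometry of the bridge?

A: The forecaster expected the new carbon-carbon bond to be still long. It expected the carbon-nitrogen bond to be clearly stretched. Its guess for the position of the transition state was central.

B: Then to the optimised saddle point. Is it a proper one?

A: It has a single imaginary frequency of 483i cm-1. Of the path itself, the path has a single stage.

B: Where does the forming bond stand?

A: The saddle point has C4-C1 at 1.97 Å at the transition state. For comparison, the finished bond is C4-C1 at 1.53 Å at the product end of the path. On this distance, the blind forecast of 2.15 Å for C4-C1 at the transition state came out 0.18 Å too long.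

B: And the bond that has to go?

A: It starts as N9-C1 at 1.39 Å at the reactant end of the path. The calculation finds N9-C1 at 1.53 Å at the transition state. The forecast of 1.95 Å for N9-C1 came out 0.42 Å too long.

B: Which of the two carries the motion over the top?

A: In the mode, of the stretching of the two forming and breaking bonds in the imaginary mode, C4-C1 makes up 89%.

B: Lengths are one measure. What do the bond orders say, and how are they defined?

A: A word on the definitions: bond orders are Wiberg bond orders in the IAO basis and charges are IAO charges, at B3LYP-D3(BJ)/def2-SVP. The two bonds of the shift appear as C4-C1 with a bond order of 0.46 at the transition state and N9-C1 with a bond order of 0.83. The two bonds of the backbone appear as N9-C7 with a bond order of 1.39 and C7-C4 with a bond order of 1.06.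

B: How far along is each, counted as progress?

A: C4-C1 has made 47% of its change in bond order, and N9-C1 has made 27% of its change in bond order. On average the two forming and breaking bonds stand at 37% of their change in bond order.

B: That brings up the place of the saddle point on the path.

A: The blind forecast that the transition state would be central does not hold: this is an early transition state.

B: Now the energies. On what footing?

A: The convention is this: unless something else is named, an energy here is an electronic energy at ωB97M-V/def2-TZVP on geometries from B3LYP-D3(BJ)/def2-SVP in the gas phase, and a barrier is counted from the minimum at the reactant end of the path. Between the two minima the calculation gives a -4.7 kcal/mol reaction energy in electronic energy between the minima at the two ends of the path at ωB97M-V/def2-TZVP//B3LYP-D3(BJ)/def2-SVP in the gas phase.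

B: And how high is the climb?

A: The shift has a barrier of 56.0 kcal/mol in electronic energy above the minimum at the reactant end of the path at ωB97M-V/def2-TZVP//B3LYP-D3(BJ)/def2-SVP in the gas phase. Against that number, the blind forecast of 40.0 kcal/mol for the barrier in electronic energy above the minimum at the reactant end of the path at ωB97M-V/def2-TZVP//B3LYP-D3(BJ)/def2-SVP in the gas phase came out 16.0 kcal/mol too low.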